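`C/[N:1]=[N+:6](\C)[N-:3]C(=O)C(F)(F)F.CO[C:8](C)=[CH2:9]`

N1-C8 and N3-C9 are the two bonds that have to be made in `C/[N:1]=[N+:6](\C)[N-:3]C(=O)C(F)(F)F.CO[C:8](C)=[CH2:9]>>CO[C@@:8]1(C)[N:1](C)[N:6](C)[N:3](C(=O)C(F)(F)F)[CH2:9]1`, while N1-N6 and C8-C9 each drop to a single bond. What has to break outright? As drawn, nothing does: every atom that is bonded on the left stays bonded on the right.

Now read the two molecules. On the left stands `C/[N:1]=[N+:6](\C)[N-:3]C(=O)C(F)(F)F`, a chain of three nitrogen atoms, N1, N6 and N3. N1 carries a methyl group and is doubly bonded to N6. N6 carries a methyl group of its own and the formal positive charge, and it is singly bonded to N3. N3 holds the formal negative charge and the trifluoroacetyl group. Beside it stands `[CH2:9]=[C:8](C)OC`, whose double bond joins C8 to the methylene end C9.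

As drawn, from left to right, this step is a 1,3-dipolar cycloaddition of an azimine to an alkene.

Which atom meets which, then? You join N1 to C8 and N3 to C9, so the two ends of the nitrogen chain close onto the two ends of the alkene. What do these atoms bear? C8 bears a methoxy group and a methyl group, and C9 bears two hydrogens and nothing else. N1 has its methyl group. N3 has the carbonyl carbon of its acyl group right next to it, and that carbonyl carbon carries the trifluoromethyl group. The new bond N1-C8 therefore links the methyl-bearing end of the chain to the carbon with the methoxy group, and the new bond N3-C9 links the acylated end to the methylene carbon.

And what do you find in the product, `CO[C@:8]1(C)[CH2:9][N:3](C(=O)C(F)(F)F)[N:6](C)[N:1]1C`? The chain and the two carbons now close on themselves. C8 is bonded to four different groups: the methoxy group, the methyl group, N1 and C9. N6 keeps its methyl group, and N6-N3 is drawn as a single bond on both sides of the arrow. The formal charges on N6 and N3 are gone.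

At the saddle point the reacting atoms form a ring of five atoms, and the shape is exo. Endo and exo go by the alkene's methyl group here, and not by its ether group.

Energies are electronic, at B3LYP-D3(BJ)/def2-SVP in the gas phase, counted from the complex of the two partners; how far a bond has come means the share made of its change in Wiberg bond order between the path's two ends. The barrier comes to 16.7 kcal/mol, the reaction energy to -34.6 kcal/mol. The saddle point has N1-C8 at 2.15 Å (bond order 0.37) and N3-C9 at 2.06 Å (bond order 0.41). The 202 steps of its class, computed alike, have a median of 39% for how far the two forming bonds have come at the saddle point, and eight of ten lie between 34% and 42%; here it is 40% on the mean: this step lies inside that span. Cut in two at their median reaction energy, -29.3 kcal/mol, these steps part so: the more downhill half has its saddle points at a median of 37%, the other half at 39%: in this class the bonds have come less far at the saddle points of the more downhill steps; this step is of the more downhill half. Beside two other classes computed alike, from the most downhill on, each with its median reaction energy and the median of how far the bonds have come at its saddle points: a [2+2] cycloaddition of a ketene with an alkyne to a cyclobutenone, 39 steps: -40.0 kcal/mol, 42%; this step's class, 202 steps: -29.3 kcal/mol, 39%; a 1,3-borotropic shift of an allylboron compound, 135 steps: +4.5 kcal/mol, 54%. A next step of this step's class has 5 points to allow for around the class's median: eight of ten or more of its steps keep within that; less far the more downhill that next step is.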